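In `FC(F)(F)O[C@H:8]1[CH2:6][c:7]2cccc[c:5]21>>FC(F)(F)O/[CH:8]=[c:5]1\cccc[c:7]1=[CH2:6]`, the bond that has to be broken is C8-C6. As drawn, from left to right, this step is an electrocyclic ring opening of a cyclobutene. The reactant, `FC(F)(F)O[C@H:8]1[CH2:6][c:7]2cccc[c:5]21`, is a benzene ring fused to a four-membered carbocycle. That four-membered ring consists of C5, C7, C6 and C8: C5 and C7 are the two fusion carbons, shared with the benzene ring, and C6 and C8 are the two saturated carbons that bridge them. C6 is a methylene carbon, bonded to C7 and C8. C8 is a stereocentre as drawn; it is bonded to C5 and C6 and bears one hydrogen and a trifluoromethoxy group, joined through oxygen. The trifluoromethoxy group therefore stands on one end of the bond that has to break, and the other end, C6, carries hydrogens alone. The four unlabelled carbons of the benzene ring each bear one hydrogen. C8-C6 breaks, which opens the four-membered ring. C8-C5 rises to a double bond, C7-C6 rises to a double bond, and C7-C5 drops to a single bond. The product, `[CH2:6]=[c:7]1cccc/[c:5]1=[CH:8]\OC(F)(F)F`, is a six-membered carbocycle with two neighbouring exocyclic double bonds: one joins C7 to the methylene carbon C6, and the other joins C5 to C8, which now bears one hydrogen and the trifluoromethoxy group. C8 is no stereocentre in the product. The C8-C5 double bond is drawn with a defined configuration, with the oxygen on C8 trans to C7. Counted from the reactant at its lowest located minimum: electronic energies, gas phase, geometries from B3LYP-D3(BJ)/def2-SVP throughout. This step's barrier is 37.0 kcal/mol at B3LYP-D3(BJ)/def2-SVP and 43.1 kcal/mol at ωB97M-V/def2-TZVP: it moves by +6.1 kcal/mol. Eight of ten of the 208 steps of its class computed alike show a move between +1.7 kcal/mol and +4.7 kcal/mol, with a median of +3.4 kcal/mol: this step lies over the upper end of that span. In eight of ten or more of these steps the class's median, added to the barrier at B3LYP-D3(BJ)/def2-SVP, gave the barrier at ωB97M-V/def2-TZVP to within 1.7 kcal/mol: on a next step of the class computed alike allow for that much. For this step the sum is 40.4 kcal/mol and the barrier at ωB97M-V/def2-TZVP 43.1 kcal/mol: 2.7 kcal/mol apart, outside the allowance.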